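`O1Cc2c(nc(nc2CC1)-n1c(cc2c1cc[cH:3][c:6]2[NH:4][C:7]([C:5]#CC)=[O:1])C)NCc1ccccc1`

Start with the neighbours of the amide. The carbonyl carbon C7 holds O1 and a propynyl arm through C5, a thin chain built on a triple bond. Across from them, N4 holds H4 and the aryl carbon C6, which belongs to the benzene ring of an indole.

`O1Cc2c(nc(nc2CC1)-n1c(cc2c1cc[cH:3][c:6]2[NH:4][C:7]([C:5]#CC)=[O:1])C)NCc1ccccc1`

The moving part is C7-N4, the link between the carbonyl carbon and the nitrogen. The motion is a turn about the carbon-nitrogen bond in an N-aryl amide. The indole rides along on that turn, with its methyl group, the fused pyrimidine on its ring nitrogen and the benzylamino arm on that pyrimidine. OrbMol v2 (a neural network potential) provided structures and energies.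

A blind forecast came first, and it saw the kind of step, the drawing and a short note on the start, and no number. The forecaster took the axis for a secondary amide bond, with the barrier coming from breaking the donation of the nitrogen lone pair into the carbonyl. It read the start as the usual favoured form, with C6 on the oxygen side, and judged the end a little less stable, with the slim alkyne facing the aryl ring. It reasoned that the aryl ring on N4 competed for the lone pair and weakened the partial double bond, though the neighbouring ring hydrogen of the indole limited this by turning the amide partly out of the ring plane. It held that the alkynyl group on C7 withdrew electrons and pushed the barrier up a little, that its own conjugation offset part of this, and that steric strain was minor. At the saddle point it pictured N4 going pyramidal, with its lone pair perpendicular to the carbonyl system and the axis stretching towards a single bond. It then committed to a barrier somewhat below that of an ordinary amide.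

Now the calculation, beginning with the pair of groups on N4. C6 and H4 trade places: C6 is on the side of O1 at the outset, H4 at the finish. The torsion angle O1-C7-N4-H4 runs from about 170° at the outset to 55° at the top and to about 5° at the finish, and the dihedral angle O1-C7-N4-C6 moves from about 5° at the outset to -67° at the top and to about 175° at the finish. At the top both groups on N4 lean toward O1, one on each face of the carbonyl plane. The sum of the three bond angles at N4 goes from 359° at the outset to about 330° at the top and to 359° at the finish.

Next comes the axis itself. C7-N4 measures 1.45 Å at the top, against 1.37 Å at the outset and 1.37 Å at the finish. The guess for the axis at the saddle point, 1.44 Å, came out 0.01 Å too short.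

Turn to the other neighbour of the carbonyl. At the top C7-C5 is 1.45 Å; it is 1.46 Å at the outset and 1.46 Å at the finish. Then look at the indole. A turn about N4-C6 comes with the motion, and the tilt about N4-C6, counted from flat, moves from about 50° through about 55° at the top to about 65°.

OrbMol v2 approximates ωB97M-V in def2-TZVPD. That leaves the cost of the turn. Values are gas-phase electronic energy, counted from the first minimum, if nothing else is said. The path takes a climb of 15.6 kcal/mol in electronic energy to the saddle point, and this step carries a free energy barrier of 15.6 kcal/mol at 298 K and one atmosphere (low modes after Grimme). The path started from one initial conformer. On the barrier in electronic energy the forecaster gave 17.0 kcal/mol, which is 1.4 kcal/mol too high. The end lies at -0.1 kcal/mol in electronic energy against the start, which counts as level. The free energy of the step at 298 K comes to 0.2 kcal/mol. One loose end remains for anyone taking this further. Only one of the two paths over the top was computed.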